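`[Pd+:3](<-[P:5](C(C)(C)C)(C(C)(C)C)C)(<-[OH:1][B-:6]([c:2]1cccs1)(O)O)[c:4]1c([C@H](C)n2c(cc(n2)C(=O)NC)C(=O)N[C@H]2CC[C@@H](CC2)O)cccc1`

Next to the palladium atom Pd3 in `[Pd+:3](<-[P:5](C(C)(C)C)(C(C)(C)C)C)(<-[OH:1][B-:6]([c:2]1cccs1)(O)O)[c:4]1c([C@H](C)n2c(cc(n2)C(=O)NC)C(=O)N[C@H]2CC[C@@H](CC2)O)cccc1>>[Pd:3]([c:2]1sccc1)([c:4]1ccccc1[C@H](C)n1c(C(N[C@H]2CC[C@H](O)CC2)=O)cc(C(NC)=O)n1)(<-[OH:1][B:6](O)O)<-[P:5](C(C)(C)C)(C(C)(C)C)C` sit the phosphorus P5, the ring carbon C4 and the oxygen O1, and the drawing places a positive charge on that metal. P5 belongs to di-tert-butylmethylphosphine. The origin of both energies and geometries is a neural network potential named OrbMol v2. The carbon C4 belongs to a benzene ring, and the ring position beside it carries a stereocentre bearing a methyl group and a pyrazole nitrogen. That pyrazole ring holds an amide with a methyl group on its nitrogen, and a further amide whose nitrogen leads to a cyclohexane ring with a hydroxyl group at the opposite ring carbon. None of this side chain touches the metal in the drawing. The oxygen O1 is a hydroxyl group on the boron B6, which bears a negative charge and also holds further hydroxyl groups and a thiophene ring through C2. What happens here is an aryl transfer from boron to palladium (a transmetalation). The travelling group is that thiophene ring, and the benzene ring stays on the metal throughout. In the drawing of the end, the charges on palladium and boron are gone, and O1 still links the boron to the metal. The bond Pd3-C2 is completed, and C2-B6 is lost.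

Does C2 already touch the metal at the outset? The drawing leaves it out, but C2 bridges B6 and Pd3 from the start. In the starting form Pd3-C2 is 2.33 Å, at the top of the barrier 2.12 Å, in the final form 2.04 Å. C2-B6 is 1.66 Å in the starting form and 2.00 Å at the top of the barrier. How are the groups arranged round the metal during the transfer? Around Pd3, C2 faces P5 and O1 faces C4 at the top of the barrier. The angle C4-Pd3-O1 moves from 153° in the starting form to 154° at the top of the barrier and to 166° in the final form. The angle C4-Pd3-C2 is 96° in the starting form, 87° at the top of the barrier and 85° in the final form. Do the bonds to the groups that stay on the metal take part? Pd3-C4 keeps the value 1.98 Å from start to end. Pd3-P5 is 2.35 Å in the starting form, 2.40 Å at the top of the barrier and 2.40 Å in the final form. What happens to the shape at boron as the thiophene ring leaves? The total of the angles between the oxygens at B6 is 332° in the starting form, 345° at the top of the barrier and 360° in the final form. The potential imitates ωB97M-V in def2-TZVPD.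

What does the passage from start to end cost in energy? Counting starts at the starting form, with gas-phase electronic energy. The path passes over a barrier of 5.8 kcal/mol. The path was traced from a single initial conformer. Counted from the start, the final form is 18.7 kcal/mol lower. Leaving the final form again takes 24.5 kcal/mol for the reverse step. No further arrangement of the groups round palladium was computed.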